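The step as drawn is `CN(C)C(=O)[C@H:7]1[CH2:5][C:9](=O)[O:3]1>>CN(C)C(=O)[CH:7]=[CH2:5].O=[C:9]=[O:3]`. On the left side, the dimethylamide group sits on C7, a stereocentre that also carries one hydrogen, while C5 is a methylene carbon and C9 bears a carbonyl oxygen outside the ring. The step drawn here, read from left to right, is a loss of carbon dioxide from a beta-lactone ([2+2] cycloreversion to an alkene).

The reactant is one molecule with a single four-membered ring, made of three carbon atoms and one oxygen atom. The product side holds two separate molecules: the alkene `[CH2:5]=[CH:7]C(=O)N(C)C`, which carries the dimethylamide group, and carbon dioxide, `O=[C:9]=[O:3]`. Two bonds of the ring break, and they lie on opposite edges of it: C5-C9 breaks and C7-O3 breaks. C5-C7 rises to a double bond, the carbon-carbon double bond of the alkene. O3-C9 rises to a double bond as well, and C9 ends with two double bonds to oxygen, one of them to the former ring oxygen O3. On the product side, C5 is the methylene end of the alkene. The stereocentre at C7 is gone, as C7 is now a doubly bonded carbon. The new double bond stands directly on the carbonyl carbon of the dimethylamide group, an arrangement that the reactant does not have.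

In this class one molecule becomes two; the two reaction energies told here are taken between the separate, relaxed molecules of the two sides, as the product side's energy less the reactant side's; energies, geometries and harmonic frequencies alike come from B3LYP-D3(BJ)/def2-SVP, gas phase; 298.15 K, every species an ideal gas at 1 atm. A correction of -14.4 kcal/mol leads from this step's reaction energy of -9.4 kcal/mol in electronic energy to -23.8 kcal/mol in free energy. One molecule ends as two, so vibration has turned into free motion: the entropy term alone comes to -12.5 kcal/mol; beside the entropy term stands -1.9 kcal/mol of zero-point energy and thermal enthalpy. Leaving the class aside and counting all 8,144 computed steps in which one molecule becomes two, none larger than 24 non-hydrogen atoms, the correction has a median of -15.1 kcal/mol, and four in five lie between -17.1 kcal/mol and -13.3 kcal/mol; where no class is known, take 15.1 kcal/mol off the electronic reaction energy and keep a margin of 2.0 kcal/mol. The margin is too narrow for some kinds of splitting, though, which take off about 18 kcal/mol. Among 172 counted steps of this class the median correction is -13.4 kcal/mol; -14.3 kcal/mol to -13.1 kcal/mol holds four in five; this step's own correction lies under that range. For a further step of the class: take 13.4 kcal/mol off its electronic reaction energy to obtain the one in free energy; margin 0.9 kcal/mol, that range's farthest reach from its median; what the margin covers is the correction's spread, not the error of a reaction energy. Here the rule by the count of molecules yields -24.5 kcal/mol and the calculation -23.8 kcal/mol: a gap of 0.7 kcal/mol, inside that rule's margin of 2.0 kcal/mol. With the class's median instead, -9.4 kcal/mol less 13.4 kcal/mol makes -22.8 kcal/mol, 1.0 kcal/mol away from the computed -23.8 kcal/mol, outside the class's margin of 0.9 kcal/mol; here the coarser rule comes nearer.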